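What the forecaster could see: the two drawn structures, the bonds that change, and what was asked. What it could not see: any number from the calculation. Same position I am in when I sketch this on paper, so worth writing down carefully.

The reaction is `[H]/[N:5]=[N:2]/N[CH:9]([OH:1])[CH:4]=O>>O=[CH:4][N:2](N[CH:9]=[O:1])[NH2:5]`. Reading the drawing myself: in the reactant C9 carries the hydroxyl group O1-H1 and the formyl carbon C4, and a nitrogen links C9 to N2, which is doubly bonded to N5. In the product C4 sits on N2, the former H1 sits on N5, and C9 is a formyl carbon with O1 as its carbonyl oxygen. Between the two pictures N2-C4 forms and N5-H1 forms, C4-C9 breaks and O1-H1 breaks. C9-O1 rises to a double bond, and N2-N5 drops to a single bond. The reacting atoms form a ring of six atoms at the transition state.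

Now the forecast. The forecaster reasoned that four bonds change at once and that the formyl shift spans a tight four-centre arrangement, so the barrier should be above that of a plain proton transfer. It reasoned that the carbonyl on C4 and the hydroxyl on C9 would stabilise the partly detached formyl fragment, and that a well stabilised product should temper the cost. The forecaster pictured the migrating carbon roughly equidistant in progress between the carbon it leaves and the nitrogen it joins. It expected the breaking carbon-carbon bond to be stretched and the forming nitrogen-carbon bond to be slightly shorter than that. From this the forecaster concluded that the transition state would be central.

Geometry from the calculation next. The saddle point shows N5-H1 at 1.82 Å and N2-C4 at 1.65 Å and O1-H1 at 1.00 Å and C4-C9 at 2.14 Å at the transition state.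

A note on terms for the electronic picture: by bond order is meant the Wiberg bond order in the IAO basis, by charge the IAO charge, at B3LYP-D3(BJ)/def2-SVP on the data set's geometries. For the formyl transfer the calculation gives a bond order of 0.69 for N2-C4 at the transition state and a bond order of 0.29 for C4-C9. On how much each has changed: N2-C4 has made 56% of its change in bond order, and C4-C9 has made 69% of its change in bond order. For the proton transfer the calculation gives a bond order of 0.14 for N5-H1 and a bond order of 0.73 for O1-H1. Its two shares: N5-H1 has made 15% of its change in bond order, and O1-H1 has made 15% of its change in bond order. Comparing the heavy-atom pair with the proton pair: at the transition state, C4-C9 is further along than O1-H1, and at the transition state, N5-H1 is less advanced than N2-C4. Over all four: on average the four forming and breaking bonds stand at 39% of their change in bond order at the transition state. The two bonds that only change order show a bond order of 1.16 for C9-O1 and a bond order of 1.44 for N2-N5. The proton sits between two negative atoms, with a charge of 0.33 e on H1, a charge of -0.45 e on O1 and a charge of -0.44 e on N5.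

Energies. Convention for these notes: unless something else is named, an energy here is an electronic energy at B3LYP-D3/TZVP in the gas phase, and a barrier is counted from the reactant as the data set optimised it on its own. The energies are the RGD1 data set's own, at B3LYP-D3/TZVP; the set assigned the saddle point to this reaction with a trained classifier and reports no path followed from it at a DFT level; bond orders and charges are ours, at B3LYP-D3(BJ)/def2-SVP on the data set's geometries. For the forward step the calculation gives a barrier in electronic energy at B3LYP-D3/TZVP in the gas phase (above the reactant as the data set optimised it on its own) that comes to 63.3 kcal/mol. Between the two sides the calculation gives a reaction energy in electronic energy at B3LYP-D3/TZVP in the gas phase (between the molecules of the two sides, each as the data set optimised it on its own) that comes to -20.2 kcal/mol. For the way back the calculation gives a reverse barrier in electronic energy at B3LYP-D3/TZVP in the gas phase (above the product as the data set optimised it on its own) that comes to 83.5 kcal/mol.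

Verdicts, item by item. On the barrier: the blind forecast of 38.0 kcal/mol for the barrier in electronic energy at B3LYP-D3/TZVP in the gas phase (above the reactant as the data set optimised it on its own) was 25.3 kcal/mol too low. On the forming bond: the blind forecast of 1.95 Å for N2-C4 at the transition state was 0.30 Å too long. On the breaking bond: the forecast of 2.05 Å for C4-C9 was 0.09 Å too short, which counts as a hit. On the position of the saddle point: the blind forecast that the transition state would be central does not hold: the saddle point is early.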